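I start with what is drawn. The reactant is `C[CH2:1][CH:5](O)[NH:8][N:6]=O`. C5 carries a hydroxyl group, one hydrogen, the methylene carbon C1 and the nitrogen N8. C1 is the inner carbon of an ethyl group. N8 bears one hydrogen and is tied to N6, the nitrogen of the nitroso group, which has a double bond to its oxygen.

Now the products. One is `[H]/[N:8]=[CH:5]/O`, the other `C[CH2:1][N:6]=O`. I compare them atom by atom. The ethyl group ends up on the nitroso nitrogen, so C1-N6 forms. C5 gives up its ethyl group, so C5-C1 breaks. N8 gives up the nitroso group, so N8-N6 breaks. What remains of the middle is C5 and N8, and C5-N8 rises to a double bond. The hydroxyl group stays on C5. The hydrogen stays on N8.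

I count the reacting atoms: C1, C5, N8, N6. At the saddle point they form a ring of four atoms. Two bonds of that ring are given up, one is made, one changes its order. I take that as the step and move on.

The geometries come next. The saddle point and the minima on both sides were optimised at B3LYP-D3(BJ)/def2-SVP in the gas phase. Every other level is a single point on those structures.

My questions are these. How high is the barrier at each of the four levels? What does the dispersion term do to it? How many kilocalories does the number move when I go to each of the two other levels with their own basis set?

I fix the convention: energies are given in electronic energy at B3LYP-D3(BJ)/def2-SVP in the gas phase, unless something else is named, and a barrier is counted from the minimum at the reactant end of the path.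

Now the barriers, one level after another: on the geometries optimised at B3LYP-D3(BJ)/def2-SVP, the saddle point's and those of the minima on both sides, the barrier in electronic energy above the minimum at the reactant end of the path in the gas phase comes to 71.4 kcal/mol at B3LYP-D3(BJ)/def2-SVP, 72.3 kcal/mol at B3LYP/def2-SVP, 79.3 kcal/mol at M06-2X/def2-TZVP and 78.4 kcal/mol at ωB97M-V/def2-TZVP.

The reaction energies get their own look. At the geometry's own level the calculation gives a reaction energy of 15.8 kcal/mol in electronic energy between the minima at the two ends of the path at B3LYP-D3(BJ)/def2-SVP in the gas phase. With the dispersion term left off it gives a reaction energy of 14.3 kcal/mol in electronic energy between the minima at the two ends of the path at B3LYP/def2-SVP//B3LYP-D3(BJ)/def2-SVP in the gas phase. The next level gives a reaction energy of 13.6 kcal/mol in electronic energy between the minima at the two ends of the path at M06-2X/def2-TZVP//B3LYP-D3(BJ)/def2-SVP in the gas phase. The last one gives a reaction energy of 13.0 kcal/mol in electronic energy between the minima at the two ends of the path at ωB97M-V/def2-TZVP//B3LYP-D3(BJ)/def2-SVP in the gas phase.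

Now the shifts of the barrier, in the same order. As for dispersion, at B3LYP-D3(BJ)/def2-SVP, in electronic energy, the D3(BJ) dispersion term moves the barrier, counted from the minimum at the reactant end of the path, by 0.9 kcal/mol, which counts as about the same. Then the calculation says that, in electronic energy in the gas phase, the change from B3LYP-D3(BJ)/def2-SVP to M06-2X/def2-TZVP//B3LYP-D3(BJ)/def2-SVP raises the barrier, counted from the minimum at the reactant end of the path, by 7.9 kcal/mol. And for the last level, in electronic energy in the gas phase, the change from B3LYP-D3(BJ)/def2-SVP to ωB97M-V/def2-TZVP//B3LYP-D3(BJ)/def2-SVP raises the barrier, counted from the minimum at the reactant end of the path, by 7.0 kcal/mol.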